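`C/C(C(F)F)=[C:4]1/[CH2:7][C:5](=O)[O:9]1`

The reactant is a four-membered ring of C4, C7, C5 and O9. C5 carries a carbonyl oxygen and is bonded to the ring oxygen O9. C7 is a methylene group between C4 and C5. C4 is bonded to O9 and carries an exocyclic double bond to a carbon bearing a methyl group and a difluoromethyl group. The reaction as drawn is `C/C(C(F)F)=[C:4]1/[CH2:7][C:5](=O)[O:9]1>>CC(C(F)F)=[C:4]=[O:9].O=[C:5]=[CH2:7]`.

As drawn, from left to right, this step is a [2+2] cycloreversion of a 4-alkylidene beta-lactone to two ketenes. The C7-C4 and C5-O9 bonds break, while C7-C5 and O9-C4 each rise to a double bond. The two products are `CC(=C=O)C(F)F` and `C=C=O`.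

From the structures one would expect the step to be endothermic, because a ring of single bonds and an ester carbonyl would be traded for two weak cumulated systems. The forecaster reasoned that opening the four-membered ring would release energy, and that the loss of the ester bond and the carbon-carbon bond would stand against this gain. The forecaster reasoned that the methyl and difluoromethyl groups would each stabilize the substituted ketene a little. The barrier was expected to exceed the reaction energy, since the saddle point should have partly broken bonds and only partly developed ketene character.

As for the energies, the level is ωB97M-V/def2-TZVP//B3LYP-D3(BJ)/def2-SVP in the gas phase and the energies are given in electronic energy, unless something else is named; a barrier is counted from the reactant at its lowest located minimum. The calculation gives the step a 45.8 kcal/mol barrier in electronic energy above the reactant at its lowest located minimum at ωB97M-V/def2-TZVP//B3LYP-D3(BJ)/def2-SVP in the gas phase. The blind forecast of 52.0 kcal/mol for the barrier in electronic energy above the reactant at its lowest located minimum at ωB97M-V/def2-TZVP//B3LYP-D3(BJ)/def2-SVP in the gas phase came out 6.2 kcal/mol too high.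

The same saddle point can be quoted in other kinds of energy. Next comes a 43.1 kcal/mol barrier in electronic energy with zero-point energy above the reactant at its lowest located minimum at ωB97M-V/def2-TZVP//B3LYP-D3(BJ)/def2-SVP in the gas phase. The step then shows a 43.5 kcal/mol barrier in enthalpy above the reactant at its lowest located minimum at ωB97M-V/def2-TZVP//B3LYP-D3(BJ)/def2-SVP in the gas phase. The free energy of activation is the difference in Gibbs energy between the saddle point and the reactant, the quantity that enters a rate expression. The harmonic treatment yields a 42.6 kcal/mol barrier in free energy (harmonic, 1 atm) above the reactant at its lowest located minimum at ωB97M-V/def2-TZVP//B3LYP-D3(BJ)/def2-SVP in the gas phase. The treatment of the low modes brings a 42.8 kcal/mol barrier in free energy (low modes after Grimme, 1 atm) above the reactant at its lowest located minimum at ωB97M-V/def2-TZVP//B3LYP-D3(BJ)/def2-SVP in the gas phase. The standard state comes at the end of the ladder, with a 42.6 kcal/mol barrier in free energy (harmonic, 1 M) above the reactant at its lowest located minimum at ωB97M-V/def2-TZVP//B3LYP-D3(BJ)/def2-SVP in the gas phase and a 42.8 kcal/mol barrier in free energy (low modes after Grimme, 1 M) above the reactant at its lowest located minimum at ωB97M-V/def2-TZVP//B3LYP-D3(BJ)/def2-SVP in the gas phase.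

The path ends on a 24.5 kcal/mol reaction energy in electronic energy between the minima at the two ends of the path at B3LYP-D3(BJ)/def2-SVP in the gas phase. The step carries a 26.8 kcal/mol reaction energy in electronic energy between the minima at the two ends of the path at ωB97M-V/def2-TZVP//B3LYP-D3(BJ)/def2-SVP in the gas phase. The products, once apart, show a 30.0 kcal/mol reaction energy in electronic energy between the separate, relaxed molecules of the two sides at ωB97M-V/def2-TZVP//B3LYP-D3(BJ)/def2-SVP in the gas phase. On where the step leads, the blind forecast of 22.0 kcal/mol for the reaction energy in electronic energy between the separate, relaxed molecules of the two sides at ωB97M-V/def2-TZVP//B3LYP-D3(BJ)/def2-SVP in the gas phase came out 8.0 kcal/mol too low.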